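The question: which bonds change in the step `C[c:9]1[n:10][cH:6][cH:7][n:4][n:2]1.CC(=O)O[CH:1]=[CH2:3]>>CC(=O)O[C@@H:1]1[C@H:7]2[CH:6]=[N:10][C@:9](C)([N:2]=[N:4]2)[CH2:3]1`, and how high is its barrier?

The step drawn here, read from left to right, is a Diels-Alder reaction of an azine with an alkene.

Two bonds have to be made: C9-C3 forms and C7-C1 forms. In the alkene, C3-C1 drops to a single bond. In the azine, C9-N2 drops to a single bond, N4-C7 drops to a single bond, C9-N10 drops to a single bond and C6-C7 drops to a single bond; N2-N4 rises to a double bond and N10-C6 rises to a double bond.

The azine `C[c:9]1[n:10][cH:6][cH:7][n:4][n:2]1` is a six-membered ring of three nitrogen atoms and three carbon atoms. Read round the ring from the carbon that bears the methyl group, the atoms are C9, N2, N4, C7, C6 and N10, and N10 closes back onto C9. C7 and C6 each carry one hydrogen atom. C9 and C7 stand across the ring from each other, with two ring atoms between them on either side: N2 and N4 on one side, N10 and C6 on the other.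

The alkene `[CH2:3]=[CH:1]OC(C)=O` is vinyl acetate, and its double bond joins C1 and C3. C1 carries one hydrogen atom and the oxygen of the acetate group; C3 is a methylene end with two hydrogen atoms. The methylene end C3 therefore meets the methyl-bearing C9, and the oxygen-bearing C1 meets the hydrogen-bearing C7.

The product `CC(=O)O[C@H:1]1[CH2:3][C@:9]2(C)[N:10]=[CH:6][C@H:7]1[N:4]=[N:2]2` is bicyclic: C9 and C7 are its two bridgeheads, joined by three two-atom bridges, C3-C1, N2-N4 and N10-C6. C9 keeps its methyl group and C7 its hydrogen atom, each now on a four-bonded carbon; C1 keeps the acetate group, and C3 is a ring methylene.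

Both barriers count from the separated molecules, at B3LYP-D3(BJ)/def2-SVP in the gas phase, with geometries and harmonic frequencies of that level; in this class two molecules meet at the saddle point.

Vibrations keep half a quantum each even at absolute zero: the zero-point energy; its change on the way to the saddle point goes into the barrier.

The barrier goes from 16.8 kcal/mol in electronic energy to 18.6 kcal/mol with zero-point energy: by +1.8 kcal/mol.

223 reactions of the class are counted: their median correction is +1.8 kcal/mol, and four of five run from +1.5 kcal/mol to +2.1 kcal/mol.

Among these reactions a correction of +1.8 kcal/mol brought the electronic barrier to the one with zero-point energy, within a margin of 0.3 kcal/mol, in at least four cases in five.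

Here: 18.6 kcal/mol by the sum, 18.6 kcal/mol by the calculation: 0.0 kcal/mol apart, inside the margin.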